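Look at the two molecules with me, and begin with what hangs on the reacting atoms. The first is `C=CC[N+:4](=[CH2:2])[O-:3]`. Its nitrogen N4 carries a formal positive charge, an allyl group, a double bond to the methylene carbon C2, and the oxygen O3 with its formal negative charge. C2 bears nothing but hydrogens. The second molecule is `c1csc([C:1]#[CH:7])c1`. Here C1 and C7 are joined by a triple bond; C1 is attached to a thiophene ring at the carbon next to sulfur, and C7 is the free end with a single hydrogen.

What does the product look like? It is `C=CC[N:4]1[CH2:2][CH:7]=[C:1](c2cccs2)[O:3]1`, in which O3, N4, C2, C7 and C1 make up a ring of five atoms. Read the changes off the drawings. C2-C7 forms. O3-C1 forms. C2-N4 drops to a single bond, and the triple bond between C7 and C1 is drawn as a double bond in the product. The thiophene ring stays on C1, and the allyl group stays on N4, with its own double bond untouched.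

That leaves you with questions that no drawing settles. Where on the path does the transition state lie? How high is it? And do the two new bonds close together or one after the other?

Two conventions come in here. For the energies, energies are given in electronic energy at B3LYP-D3(BJ)/def2-SVP in the gas phase, unless something else is named, and a barrier is counted from the complex of the two partners. For the bonds, charges are IAO charges and bond orders are Wiberg bond orders in the IAO basis.

Start with the top of the climb. As for its place, the transition state comes at 33% of the stretch of the path in which the bonds change. How high is it? The saddle point stands at a barrier of 15.0 kcal/mol in electronic energy above the complex of the two partners at B3LYP-D3(BJ)/def2-SVP in the gas phase. A single-point energy on the same geometry gives a barrier of 20.0 kcal/mol in electronic energy above the complex of the two partners at ωB97M-V/def2-TZVP//B3LYP-D3(BJ)/def2-SVP in the gas phase.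

Now walk on past the saddle point and keep your eyes on both ends of the alkyne, the free end C7 facing C2 and the thiophene-bearing C1 facing O3. In the calculation, at 50% of the stretch of the path in which the bonds change the electronic energy at B3LYP-D3(BJ)/def2-SVP in the gas phase is 8.7 kcal/mol above the complex of the two partners, with C2-C7 at 1.78 Å (bond order 0.74), O3-C1 at 2.24 Å (0.36).

Compare the two contacts in that point for yourself, length against length and bond order against bond order. Which of the two is the one to watch? On the sequence, along the path O3-C1 lags behind C2-C7.

Is there a resting place somewhere between the closing of the two bonds? On this the answer is that the path has a single stage.

What remains is the product end, where you look at the closed ring and ask where the oxygen contact to C1 has arrived. There, at 99% of the stretch of the path in which the bonds change the electronic energy at B3LYP-D3(BJ)/def2-SVP in the gas phase is 30.2 kcal/mol below the complex of the two partners, with C2-C7 at 1.52 Å (bond order 1.00), O3-C1 at 1.48 Å (0.94).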